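`CC(C)(C)[c:8]1[n:4][s:1][c:9](=O)[o:6]1>>CC(C)(C)[C:8]#[N+:4][S-:1].O=[C:9]=[O:6]`

`O=[c:9]1[o:6][c:8](-c2ccccc2Cl)[n:4][s:1]1>>O=[C:9]=[O:6].Clc1ccccc1[C:8]#[N+:4][S-:1]`

Taken from left to right as drawn, the one reaction is a loss of carbon dioxide from a 1,3,4-oxathiazol-2-one to a nitrile sulfide and so is the other.

Common to both reactions: one molecule on the left-hand side, two on the right-hand side, and the same five labelled atoms. On the left stands a five-membered ring, running S1, C9, O6, C8, N4 and back to S1, with a carbonyl oxygen outside the ring on C9 and a substituent on C8. On the right stand two separate molecules: carbon dioxide, which holds C9 and O6, and a nitrile sulfide, an open chain of C8, N4 and S1 with the substituent on C8. Gone on the right: C8-O6 breaks and S1-C9 breaks. New on the right: C8-N4 rises to a triple bond, C9-O6 rises to a double bond, N4 carries a formal plus charge and S1 a formal minus charge. The one changed group is the substituent on C8. In the tert-butyl member it is bonded to C8 through its quaternary carbon. In the 2-chlorophenyl member it is bonded to C8 through a benzene ring carbon, with the chlorine on the neighbouring ring carbon. On both sides the group sits directly on an atom whose bonds change: C8 as a ring carbon on the left, C8 as the nitrile carbon on the right.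

The four reaction energies are electronic energies, computed at B3LYP-D3(BJ)/def2-SVP; either member's reaction energy is a difference between the separate, relaxed molecules of the two sides: right-hand side less left-hand side; the structures of reactants and products were optimised once, in the gas phase, and both media use them; reaction energies are ranked with their signs, the more negative being the lower, and not ranked at 1.0 kcal/mol or less apart.

In the gas phase the reaction energy of the tert-butyl member is 16.2 kcal/mol and that of the 2-chlorophenyl member 10.4 kcal/mol: a difference of 5.8 kcal/mol, and the 2-chlorophenyl member lies lower.

The tert-butyl member's reaction energy in a conductor-like polarizable continuum model of toluene amounts to 14.3 kcal/mol, the 2-chlorophenyl member's to 9.6 kcal/mol: the 2-chlorophenyl member is lower in reaction energy by 4.7 kcal/mol.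

On paper, the 2-chlorophenyl member's reaction forwards and the tert-butyl member's backwards add up to an exchange, whose energy is the 2-chlorophenyl member's reaction energy less the tert-butyl member's.

Putting the conductor-like model of toluene in place of the gas phase shifts the tert-butyl member's reaction energy by -1.9 kcal/mol and the 2-chlorophenyl member's by -0.8 kcal/mol: the difference goes from -5.8 kcal/mol to -4.7 kcal/mol, a change of 1.1 kcal/mol.

From 157 reactions of this class 189 pairs were formed and counted: the median shift of a reaction energy is 1.2 kcal/mol in size, the median change of a difference 0.2 kcal/mol; eight in ten differences change by 0.4 kcal/mol or less; ranking is possible in the gas phase for 50 pairs: in the conductor-like model of toluene the ranking comes out the same in 37, opposite in none, too close to call in 13; this pair was itself counted.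

On a further pair from this class, take the difference as it stands in the gas phase and use that value in the conductor-like model of toluene: eight pairs out of ten stay within 0.4 kcal/mol; the ranking is kept in 37 of 50 ranked pairs; single reaction energies are shifted at least twice as much, 1.2 kcal/mol against 0.2 kcal/mol in the median; what is measured is the change of medium, not the error of the continuum model.

In this pair the difference changes by 1.1 kcal/mol, outside the rule's 0.4 kcal/mol; and the 2-chlorophenyl member keeps the lower reaction energy from the gas phase to the conductor-like model of toluene.

How often such an estimate holds was counted on some computed cases of the class; for further cases it may hold less often.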